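Let us put the step on the board and read it from left to right: `Br/[CH:4]=[CH:5]/[CH:6]=[CH2:2].O=C1CCC[C:3](Cl)=[CH:9]1>>O=C1CCC[C@@:3]2(Cl)[C@@H:4](Br)[CH:5]=[CH:6][CH2:2][C@@H:9]12`.

The forecaster thought that the two new contacts would be very unequal in their surroundings. C2 is an unsubstituted methylene end, and C9 carries one hydrogen beside the carbonyl carbon. C4 carries bromine, and C3 carries chlorine along with two ring carbons. The forecaster reasoned that C2-C9 would be the easy contact, since the carbonyl should polarize the alkene and draw on the diene end remote from bromine, but it mistook C9 for the electrophilic end of the alkene, which in this enone is the β carbon, C3. It reasoned that C4-C3 would be the hard contact, since C3 should become quaternary and both carbons would carry a halogen. The forecaster expected C2-C9 to be fairly advanced at the transition state, and it expected C4-C3 to be still long.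

The barrier comes next in that reasoning. The forecaster reasoned that the chlorine on C3 and the loss of freedom in bringing two molecules together should both add to the barrier. It assumed that bromine and the carbonyl would give only modest electronic help. The forecaster inferred one bond well formed and the other barely begun. It concluded that the transition state would be central, with a geometry about midway between the separated molecules and the bicyclic product.

Now we go to the calculation. As drawn, from left to right, this step is a Diels-Alder reaction. Partner A is `[CH2:2]=[CH:6]/[CH:5]=[CH:4]/Br`, which bears C2, C4, C5 and C6, and partner B is `O=C1[CH:9]=[C:3](Cl)CCC1`, which bears C3 and C9. The drawn structures ask for two new bonds, C2-C9 and C4-C3. C6-C5 rises to a double bond, and C2-C6, C5-C4 and C9-C3 each drop to a single bond. The path runs in one stage. The reacting atoms form a ring of six atoms at the transition state, in the endo arrangement.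

We begin at the saddle point, where the optimised structure has C2-C9 measuring 2.15 Å at the transition state. The forecast of 2.12 Å for C2-C9 came out 0.03 Å too short, which counts as a hit. Next we take the other forming bond, and the calculation has C4-C3 measuring 2.33 Å. The forecast of 2.55 Å for C4-C3 came out 0.22 Å too long. For scale, the product end of the path has C2-C9 measuring 1.53 Å at the product end of the path and C4-C3 measuring 1.54 Å.

Lengths are one ruler, and the electrons are another. For those, the bond orders are of Wiberg's kind, in the IAO basis and the charges are IAO charges, at B3LYP-D3(BJ)/def2-SVP. The three drawn double bonds show a C2-C6 bond order of 1.45 at the transition state, a C5-C4 bond order of 1.47 and a C9-C3 bond order of 1.40. The drawn single bond of the diene shows a C6-C5 bond order of 1.40. The two forming bonds show a C2-C9 bond order of 0.40 and a C4-C3 bond order of 0.34. C2-C9 has covered 40% of the way to its product bond order, and C4-C3 has covered 34% of the way to its product bond order. On average the two forming bonds stand at 37% of their change in bond order. The blind forecast that the transition state would be central does not hold: this is an early transition state.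

That leaves the energies, and we fix the convention for them here. Unless the sentence names something else, read every energy as free energy (harmonic, 1 atm) at M06-2X/def2-TZVP on geometries from B3LYP-D3(BJ)/def2-SVP in the gas phase and every barrier as measured from the separated molecules. What does it cost to bring the two molecules into this shape, and what do they give back? The 22.0 kcal/mol of electronic energy to distort partner A, the 15.6 kcal/mol of electronic energy to distort partner B and the electronic interaction energy of -21.5 kcal/mol between them add up to the barrier of 16.1 kcal/mol in electronic energy above the separated molecules at B3LYP-D3(BJ)/def2-SVP in the gas phase. Across the whole step, the computed profile ends at a reaction energy of -17.2 kcal/mol between the separate, relaxed molecules of the two sides, in free energy (harmonic, 1 atm) at M06-2X/def2-TZVP//B3LYP-D3(BJ)/def2-SVP in the gas phase. We close with the climb itself, where the calculation has a 38.9 kcal/mol barrier above the separated molecules, in free energy (harmonic, 1 atm) at M06-2X/def2-TZVP//B3LYP-D3(BJ)/def2-SVP in the gas phase. The blind forecast of 33.0 kcal/mol for the barrier in free energy (harmonic, 1 atm) above the separated molecules at M06-2X/def2-TZVP//B3LYP-D3(BJ)/def2-SVP in the gas phase came out 5.9 kcal/mol too low.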